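The groups on and next to the reacting atoms can be read from the reaction as drawn: `CO[C:1]1=[CH:11][C@@H:5]2[O:6][C:4](=O)[C@H:7]1[C:9](C)=[C:3]2OC>>CO[c:1]1[cH:11][cH:5][c:3](OC)[c:9](C)[cH:7]1.O=[C:4]=[O:6]`. The step drawn here, read from left to right, is a retro-Diels-Alder loss of carbon dioxide from the bicyclic adduct of a 2-pyrone and an alkyne.

The reactant holds a six-membered carbon ring, spanned across opposite ring positions by a two-atom ester bridge. C4 is the carbonyl carbon of that bridge, bonded to O6, to its carbonyl oxygen and to C7. O6 links C4 to C5. C7 and C5 are the two bridgeheads, and each carries one hydrogen. The ring neighbours of C7 are C1, which bears a methoxy group, and C9, which bears the methyl group. The ring neighbours of C5 are C11, which carries one hydrogen, and C3, which bears the second methoxy group. The product side has two molecules. One is carbon dioxide, made up of C4, O6 and the carbonyl oxygen. The other is a benzene ring with methoxy groups on C1 and C3, a methyl group on C9, and hydrogens on C11, C5 and C7. C7-C4 breaks and C5-O6 breaks, and no new bond joins atoms that are apart in the reactant. O6-C4 rises to a double bond. C7-C1, C7-C9, C5-C11 and C5-C3 are drawn single in the reactant, C1-C11 and C9-C3 are drawn double there, and in the product each is a bond of the benzene ring.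

The energies are electronic, in the gas phase; each reaction energy is taken between the separate, relaxed molecules of the two sides; both levels are run on one set of geometries, from B3LYP-D3(BJ)/def2-SVP. This step's reaction energy reads -45.6 kcal/mol at B3LYP-D3(BJ)/def2-SVP and -50.6 kcal/mol at B3LYP-D3(BJ)/def2-TZVP; that is a shift of -5.0 kcal/mol. For this class (367 counted steps), the median shift is -5.2 kcal/mol, with eight of ten between -6.1 kcal/mol and -4.8 kcal/mol; this step, one of those counted, lies inside that span. For a further step of this class, take 5.2 kcal/mol off the value at B3LYP-D3(BJ)/def2-SVP, and the result estimates its reaction energy at B3LYP-D3(BJ)/def2-TZVP; the margin is 0.9 kcal/mol, as far as that span reaches from the median; such a margin covers the move from one level to the other and says nothing of the error left at the second. This step by the rule: -45.6 kcal/mol less 5.2 kcal/mol comes to -50.8 kcal/mol; the calculation at B3LYP-D3(BJ)/def2-TZVP has -50.6 kcal/mol; the difference, 0.2 kcal/mol, is inside the margin. B3LYP-D3(BJ)/def2-TZVP puts this step's reaction energy too low: on the same geometries ωB97M-V/def2-TZVP gives -41.7 kcal/mol.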